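Look at the reacting atoms in `COC(=O)[C@@:2]12C[C@H](NC(C)=O)[C@@H:1]([CH:3]=[CH:5]1)[O:8][C:9]2=O>>COC(=O)[C:2]1=[CH:5][CH:3]=[CH:1][C@@H](NC(C)=O)C1.O=[C:9]=[O:8]` and ask what sits on them. C2 carries the methyl ester group and has a methylene carbon beside it; C1 carries one hydrogen and has beside it the ring carbon with the acetylamino group.

The step drawn here, read from left to right, is a retro-Diels-Alder loss of carbon dioxide from the bicyclic adduct of a 2-pyrone and an alkene.

What is the reactant, then? You have a bridged lactone, `COC(=O)[C@@:2]12[CH:5]=[CH:3][C@@H:1]([O:8][C:9]1=O)[C@@H](NC(C)=O)C2`: three two-atom bridges join C2 and C1, namely C5 and C3 with their double bond, C9 and O8 as the lactone link, and the methylene carbon with its acetylamino neighbour. What stands on the product side? Two molecules: `COC(=O)[C:2]1=[CH:5][CH:3]=[CH:1][C@@H](NC(C)=O)C1`, a six-membered carbon ring with two double bonds, and carbon dioxide, `O=[C:9]=[O:8]`. Which bonds are gone? C2-C9 breaks and C1-O8 breaks, and the lactone bridge leaves as a molecule of its own. Does any new link appear between atoms that were apart? No: what is new on the product side lies in the double bonds. C2-C5 rises to a double bond, C3-C1 rises to a double bond, and C5-C3 drops to a single bond. O8-C9 rises to a double bond, and C9 with its two oxygens is the carbon dioxide.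

The class is one in which one molecule becomes two; for both reaction energies the reactant side's energy is taken off the product side's: a difference between the separate, relaxed molecules of the two sides; energies, geometries and harmonic frequencies alike come from B3LYP-D3(BJ)/def2-SVP, gas phase. A correction of -3.1 kcal/mol leads from this step's reaction energy of -8.7 kcal/mol in electronic energy to -11.8 kcal/mol with zero-point energy. Every vibration keeps some energy even at absolute zero, its zero-point energy; where one molecule splits, some of its vibrations turn into translation and rotation of the two parts, which takes from the product side's zero-point energy. Whatever the class, over 8,144 computed steps in which one molecule becomes two, the largest with 24 non-hydrogen atoms, around a median of -3.8 kcal/mol, four in five of the corrections lie from -5.0 kcal/mol to -2.4 kcal/mol; a step of an unknown class can go by this: take 3.8 kcal/mol off its electronic reaction energy, give or take 1.4 kcal/mol. The 384 steps counted for this class have their median correction at -3.6 kcal/mol, and four in five of the corrections lie between -3.8 kcal/mol and -3.1 kcal/mol; this step lies at the upper end of that range. The class's rule gives a further step's reaction energy with zero-point energy as its electronic reaction energy less 3.6 kcal/mol, give or take 0.5 kcal/mol, as far as that range reaches from the median; such a margin covers the correction alone and says nothing of how accurate either reaction energy is. On this step the coarser rule gives -12.5 kcal/mol against -11.8 kcal/mol computed: 0.7 kcal/mol apart, inside the coarser rule's margin of 1.4 kcal/mol. The class's rule on this step: -8.7 kcal/mol less 3.6 kcal/mol gives -12.3 kcal/mol, 0.5 kcal/mol from the computed -11.8 kcal/mol, inside the class's margin of 0.5 kcal/mol; here the class's rule comes nearer.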